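`Cl/[CH:8]=[CH:4]/[CH2:9][SiH3:7]`

One bond has to be made and one broken between Si7 and the carbons C8 and C9: `Cl/[CH:8]=[CH:4]/[CH2:9][SiH3:7]>>Cl[C@@H:8]([SiH3:7])[CH:4]=[CH2:9]`. As drawn, from left to right, this step is a 1,3-silyl shift of an allylsilane. The reactant `[SiH3:7][CH2:9]/[CH:4]=[CH:8]/Cl` is a neutral open chain of three carbons, C8, C4 and C9, and it holds no ring. C8 carries the chlorine and one hydrogen, and a double bond joins it to C4. C4 stands in the middle of the chain and carries one hydrogen. C9 is a methylene carbon with two hydrogens, and it holds the silyl group through Si7, a silicon with three hydrogens on it. The double bond is drawn with E geometry, so the chlorine and C9 lie on opposite sides of it. Reading the drawing as a bench chemist does, chlorine and silicon mark the two ends of the three-carbon unit, and the alkene lies next to the chlorine. The molecule carries no other substituent. In this step Si7-C9 breaks and Si7-C8 forms, so the silyl group comes to rest on the carbon that holds the chlorine. C4-C8 drops to a single bond and C9-C4 rises to a double bond. The three hydrogens on Si7 and the chlorine on C8 stay in place. The product `[CH2:9]=[CH:4][C@H:8]([SiH3:7])Cl` is new in two ways: C8 is now a stereocentre bearing chlorine, silicon, hydrogen and C4, drawn as one enantiomer, and the double bond now ends the chain at the methylene carbon C9. On geometries from B3LYP-D3(BJ)/def2-SVP throughout: electronic energies in the gas phase, with barriers from the reactant at its lowest located minimum. At B3LYP-D3(BJ)/def2-SVP this step's barrier is 52.1 kcal/mol, at ωB97M-V/def2-TZVP 49.9 kcal/mol: a move by -2.2 kcal/mol. Of its class 138 steps are computed alike: for them that move has a median of -1.5 kcal/mol, and eight of ten lie between -2.7 kcal/mol and 0.0 kcal/mol: this step lies inside that span. The barrier at B3LYP-D3(BJ)/def2-SVP with the class's median added came within 1.5 kcal/mol of the barrier at ωB97M-V/def2-TZVP in eight of ten or more of these steps: allow for as much on a next step of the class. This step's own sum, 50.6 kcal/mol, misses its barrier at ωB97M-V/def2-TZVP by 0.7 kcal/mol: within the allowance; without the median added the miss is 2.2 kcal/mol; this step is one of the 138 steps counted.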